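`COC(OC)[N+:7]([B-:9](Cl)(Cl)[CH2:6][CH:1]=[CH2:2])=[CH2:8]>>COC(OC)[N:7]([B:9](Cl)Cl)[CH2:8][CH2:2][CH:1]=[CH2:6]`

`CC(C)(C)[N+:7]([B-:9](Cl)(Cl)[CH2:6][CH:1]=[CH2:2])=[CH2:8]>>CC(C)(C)[N:7]([B:9](Cl)Cl)[CH2:8][CH2:2][CH:1]=[CH2:6]`

Taken from left to right as drawn, each of the two reactions is a transfer of the allyl group from boron to the imine carbon within the adduct of an allylborane with an imine, over a ring of six, giving an aminoborane.

The single change between the two structures lies on N7: the dimethoxymethyl member carries there a dimethoxymethyl group, a carbon with one hydrogen and two methoxy groups, and the tert-butyl member a tert-butyl group, a carbon with three methyl groups. On the left-hand side of each reaction stands one molecule, the adduct. Its N7 has a positive formal charge, is bonded to B9 and is joined by a double bond to the methylene carbon C8. Its B9 has a negative formal charge and carries two chlorines and an allyl group, attached through C6, with a double bond between C1 and C2. On the right-hand side stands one neutral molecule, the aminoborane: N7 carries the dichloroboryl group around B9 and a chain of four carbons that runs C8, C2, C1, C6. In both members the right-hand side has a new bond, C2-C8, and C6-B9 is lost. C1-C6 rises to a double bond. C2-C1 drops to a single bond, and N7-C8 drops to a single bond. The changed group sits on N7 on both sides, directly on an atom whose bonds change.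

Right-hand side less left-hand side, taken between the reactant and the product, each at its lowest located minimum: that is either member's reaction energy; two reaction energies within 1.0 kcal/mol of each other are too close to call; otherwise the more negative one is named as the lower; neither the kind of energy nor the medium changes: each number is an electronic reaction energy in the gas phase; at neither level is a structure relaxed again: reactants and products stand as optimised at B3LYP-D3(BJ)/def2-SVP.

The reaction energies at B3LYP-D3(BJ)/def2-SVP are -22.6 kcal/mol (the dimethoxymethyl member) and -17.8 kcal/mol (the tert-butyl member): a difference of 4.8 kcal/mol, and the dimethoxymethyl member lies lower.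

Taken at B3LYP-D3(BJ)/def2-TZVP, the reaction energy is -21.2 kcal/mol in the dimethoxymethyl member's case and -16.3 kcal/mol in the tert-butyl member's; the two differ by 4.9 kcal/mol, with the dimethoxymethyl member the lower.

The difference, the tert-butyl member's reaction energy less the dimethoxymethyl member's, is what a formal exchange would cost or give: the tert-butyl member's reaction forwards together with the dimethoxymethyl member's backwards.

Between B3LYP-D3(BJ)/def2-SVP and B3LYP-D3(BJ)/def2-TZVP the shifts in reaction energy are +1.4 kcal/mol for the dimethoxymethyl member, +1.5 kcal/mol for the tert-butyl member; the difference reads +4.8 kcal/mol at B3LYP-D3(BJ)/def2-SVP and +4.9 kcal/mol at B3LYP-D3(BJ)/def2-TZVP and so changes by 0.1 kcal/mol.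

For this class the count runs over 182 pairs, which draw on 134 reactions: one reaction energy shifts by 0.9 kcal/mol and a pair's difference by 0.4 kcal/mol (median sizes); in eight pairs out of ten the difference changes by 0.8 kcal/mol at most; 102 pairs can be ranked at B3LYP-D3(BJ)/def2-SVP, and at B3LYP-D3(BJ)/def2-TZVP the ranking is unchanged in 90, reversed in none and lost, as too close, in 12; the pairs counted for the class include this pair.

If a pair is a new one of this class, carry the difference at B3LYP-D3(BJ)/def2-SVP over unchanged; eight times out of ten the difference at B3LYP-D3(BJ)/def2-TZVP lies within 0.8 kcal/mol of that; the lower member stays the lower in 90 of 102 pairs that can be ranked; one reaction energy alone shifts by 0.9 kcal/mol in the median, at least double the 0.4 kcal/mol of a difference; the counts compare one setting with the other and give no verdict on either level.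

Held against that rule, this pair's difference changes by 0.1 kcal/mol, within the rule's 0.8 kcal/mol; and the dimethoxymethyl member keeps the lower reaction energy from B3LYP-D3(BJ)/def2-SVP to B3LYP-D3(BJ)/def2-TZVP.

How often such an estimate holds was counted on some computed cases of the class; for further cases it may hold less often.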